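In this case the forecaster had the drawn structures, the bonds that change, the level, the medium and the question asked. It had no number of the calculation: no energy, no length, no bond order, no charge. Everything available to it lay in the reaction as drawn: `COC[C:1](CC(C)C)=[O+:7][BH3-:6]>>COC[C@H:1](CC(C)C)[O:7][BH2:6]`.

As drawn, from left to right, this step is a hydride shift from boron to carbon in the Lewis adduct of a borane and a carbonyl compound.

On the left, O7 carries a formal positive charge and is joined to C1 by a double bond and to B6 by a single bond. B6 carries a formal negative charge and holds two hydrogens beside H6. C1 bears a methoxymethyl group and an isobutyl group. On the right, the former H6 is bonded to C1, O7 is joined to C1 and to B6 by single bonds, and neither O7 nor B6 carries a formal charge. One bond forms and one breaks: H6-C1 forms, and B6-H6 breaks. C1-O7 drops to a single bond in the same step.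

Three questions were open to the forecaster: how high the barrier would be, how long the two changing bonds would be at the transition state, and where that transition state would lie along the path. The forecaster reasoned that binding of O7 to boron would make C1 strongly electrophilic and bring H6 close to it, so the shift should be facile. The forecaster expected the methoxymethyl group to stay out of the step and to raise the electrophilicity of C1 slightly by its inductive pull. The isobutyl group should neither block the shift nor greatly retard it. The forecaster argued that a strong boron-oxygen single bond and a new carbon-hydrogen bond would drive the step. The forecaster inferred a low barrier from these points and attached a single figure to it. The forecaster concluded that the transition state should be early, because the step should release energy and the migrating hydrogen should already be well positioned. B6-H6 should then be only modestly stretched, and H6-C1 should still be long.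

The calculation now takes up these questions in turn. The setting, unless another is named: electronic energy, ωB97M-V/def2-TZVP//B3LYP-D3(BJ)/def2-SVP, the gas phase, with a barrier measured from the minimum at the reactant end of the path.

On the height of the saddle point, the barrier in electronic energy above the minimum at the reactant end of the path in the gas phase, always with the saddle point and the minima on both sides as optimised at B3LYP-D3(BJ)/def2-SVP, comes to 14.2 kcal/mol at B3LYP-D3(BJ)/def2-SVP, 13.9 kcal/mol at B3LYP/6-31G(d), 13.0 kcal/mol at ωB97X-D/6-311+G(d,p), 13.3 kcal/mol at ωB97X-D/def2-TZVP and 12.6 kcal/mol at ωB97M-V/def2-TZVP. The blind forecast of 10.0 kcal/mol for the barrier in electronic energy above the minimum at the reactant end of the path at ωB97M-V/def2-TZVP//B3LYP-D3(BJ)/def2-SVP in the gas phase was 2.6 kcal/mol too low.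

The step as a whole comes with a reaction energy that comes to -32.7 kcal/mol in electronic energy between the minima at the two ends of the path at ωB97M-V/def2-TZVP//B3LYP-D3(BJ)/def2-SVP in the gas phase.

The barrier, counted from the reactant at its lowest located minimum, rises by 1.5 kcal/mol on the way from the gas phase into a conductor-like polarizable continuum model of acetonitrile, at B3LYP-D3(BJ)/def2-SVP, in electronic energy. With a second model of that medium, the barrier, counted from the reactant at its lowest located minimum, rises by 2.0 kcal/mol on the way from the gas phase into the SMD (solvation model based on density) continuum model of acetonitrile, at B3LYP-D3(BJ)/def2-SVP, in electronic energy. For the remaining medium, the barrier, counted from the reactant at its lowest located minimum, moves by 0.8 kcal/mol on the way from the gas phase into a conductor-like polarizable continuum model of toluene, at B3LYP-D3(BJ)/def2-SVP, in electronic energy: the two values count as about the same.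

Energy is one question and geometry another, and the two drawn bonds can be taken one at a time. The optimised geometries have H6-C1 at 1.10 Å at the product end of the path and H6-C1 at 2.15 Å at the transition state. The forecast of 1.50 Å for H6-C1 was 0.65 Å too short.

The bond that breaks stands at B6-H6 at 1.22 Å at the reactant end of the path and B6-H6 at 1.24 Å at the transition state. The forecast of 1.40 Å for B6-H6 was 0.16 Å too long.

Lengths give distances, and the electronic structure comes next. By bond order is meant the Wiberg bond order in the IAO basis, by charge the IAO charge, at B3LYP-D3(BJ)/def2-SVP.

How far has each bond come at the transition state? The calculation has H6-C1 with a bond order of 0.04 at the transition state and B6-H6 with a bond order of 0.91. Beside these two stand C1-O7 with a bond order of 1.49 and B6-O7 with a bond order of 0.52. Expressed as progress, H6-C1 has covered 3% of the way to its product bond order, and B6-H6 has covered 6% of the way to its product bond order. On average the two forming and breaking bonds stand at 5% of their change in bond order. At the transition state, B6-H6 and H6-C1 are about equally far along.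

The charges can be compared atom by atom. Boron shows B6 with a charge of -0.27 e at the reactant end of the path and B6 with a charge of -0.20 e at the transition state. The migrating atom shows H6 with a charge of -0.04 e at the reactant end of the path and H6 with a charge of -0.04 e at the transition state.

The course of the path remains. The path runs in two stages through a single transition state, with no minimum between them. As to the position of the transition state along that path, the blind forecast that the transition state would be early holds: this is an early transition state.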